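Start with the ring of atoms in which the bonds change. Take the reactant `C[Si](C)(C)/[CH:7]=[CH:5]\[O:2][CH2:3][CH:8]=[CH2:6]` and walk along its chain: C7, C5, O2, C3, C8, C6. Those atoms are a chain in the drawn molecule, and at the saddle point the reacting atoms form a ring of six atoms, in the boat shape. What has to happen inside it? C7-C6 forms, and O2-C3 breaks. The remaining bonds of the ring are redrawn around these. C5-O2 rises to a double bond, and so the aldehyde group of the product appears. C3-C8 rises to a double bond too. C7-C5 drops to a single bond, and C8-C6 drops to a single bond. The trimethylsilyl group stays on C7 throughout, and C7 becomes a stereocentre in the product `C[Si](C)(C)[C@@H:7]([CH2:6][CH:8]=[CH2:3])[CH:5]=[O:2]`.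

Now you need an energy, and an energy always belongs to some level. Here is the convention for what comes next: the level is B3LYP-D3(BJ)/def2-SVP in the gas phase and the energies are given in electronic energy, unless something else is named; a barrier is counted from the reactant at its lowest located minimum. The saddle point and the minima on both sides were optimised at that level, and every other level named below is a single point on those structures.

What is open, then? How high is the barrier at the geometry's own level? What does each of the other levels do to that number? And how does the reaction energy come out at each of them?

Take the shifts one level at a time. For the plain version of the same functional with another basis set, in electronic energy in the gas phase, the change from B3LYP-D3(BJ)/def2-SVP to B3LYP/6-31G(d)//B3LYP-D3(BJ)/def2-SVP raises the barrier, counted from the reactant at its lowest located minimum, by 3.1 kcal/mol. Next in line, in electronic energy in the gas phase, the change from B3LYP-D3(BJ)/def2-SVP to PBE0-D3(BJ)/def2-TZVP//B3LYP-D3(BJ)/def2-SVP raises the barrier, counted from the reactant at its lowest located minimum, by 2.6 kcal/mol. For the remaining level, in electronic energy in the gas phase, the change from B3LYP-D3(BJ)/def2-SVP to ωB97X-D/def2-SVP//B3LYP-D3(BJ)/def2-SVP raises the barrier, counted from the reactant at its lowest located minimum, by 7.4 kcal/mol.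

What about the barriers themselves? In the same order of levels, keeping the structures of the saddle point and of the minima on both sides as B3LYP-D3(BJ)/def2-SVP gave them, the barrier in electronic energy above the reactant at its lowest located minimum in the gas phase is 31.6 kcal/mol at B3LYP-D3(BJ)/def2-SVP, 34.6 kcal/mol at B3LYP/6-31G(d), 34.1 kcal/mol at PBE0-D3(BJ)/def2-TZVP and 39.0 kcal/mol at ωB97X-D/def2-SVP.

Now you can turn to the two sides of the step, the reactant and the aldehyde. At the geometry's own level the calculation finds a -16.8 kcal/mol reaction energy in electronic energy between the separate, relaxed molecules of the two sides at B3LYP-D3(BJ)/def2-SVP in the gas phase. The second level in our order has a -15.2 kcal/mol reaction energy in electronic energy between the separate, relaxed molecules of the two sides at B3LYP/6-31G(d)//B3LYP-D3(BJ)/def2-SVP in the gas phase. Then comes a -18.1 kcal/mol reaction energy in electronic energy between the separate, relaxed molecules of the two sides at PBE0-D3(BJ)/def2-TZVP//B3LYP-D3(BJ)/def2-SVP in the gas phase. The list closes with a -18.6 kcal/mol reaction energy in electronic energy between the separate, relaxed molecules of the two sides at ωB97X-D/def2-SVP//B3LYP-D3(BJ)/def2-SVP in the gas phase.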